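I start from the ring in which the bonds change, and to find it I write out the step as drawn: `C1CO[B:8]([CH2:5][C:1]#[CH:7])O1.c1coc([CH:9]=[O:4])n1>>c1coc([C@H:9]([CH:7]=[C:1]=[CH2:5])[O:4][B:8]2OCCO2)n1`. I walk the atoms. B8 carries C5. C5 is joined to C1, and C1 is joined to C7 by the triple bond. The aldehyde brings C9 and O4. At the saddle point the reacting atoms form a ring of six: B8, C5, C1, C7, C9, O4. That ring is my frame.

Now the bonds, read off the two sides. C7-C9 forms. B8-O4 forms. C5-B8 breaks. C7-C1 drops to a double bond. C1-C5 rises to a double bond. O4-C9 drops to a single bond. Boron ends on oxygen, and the three carbons of the chain end up joined by two double bonds. As drawn, from left to right, this step is a propargylboration of an aldehyde, in which the far end of the triple bond takes the carbonyl carbon over a ring of six.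

Next, the energies. The saddle point and the minima on both sides were optimised at B3LYP-D3(BJ)/def2-SVP. That is the geometry's own level. The other two levels are single points on those structures: ωB97X-D/def2-SVP and ωB97X-D/def2-TZVP. I take them in the order their names suggest: a new functional on the same basis set, then a new basis set with that functional. How high is the barrier at each level? What is the reaction energy at each? How far does each barrier lie from the one at the geometry's own level?

Unless something else is named, barriers are counted from the separated molecules and given in electronic energy, in the gas phase, at B3LYP-D3(BJ)/def2-SVP. The calculation gives a barrier that comes to 4.7 kcal/mol above the separated molecules, in electronic energy at B3LYP-D3(BJ)/def2-SVP in the gas phase. The next single point brings a barrier that comes to 9.1 kcal/mol above the separated molecules, in electronic energy at ωB97X-D/def2-SVP//B3LYP-D3(BJ)/def2-SVP in the gas phase. The last single point yields a barrier that comes to 14.5 kcal/mol above the separated molecules, in electronic energy at ωB97X-D/def2-TZVP//B3LYP-D3(BJ)/def2-SVP in the gas phase.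

Now the two ends of the step, in the same order. I begin with a reaction energy of -44.2 kcal/mol between the separate, relaxed molecules of the two sides, in electronic energy at B3LYP-D3(BJ)/def2-SVP in the gas phase. Next I write down a reaction energy of -44.5 kcal/mol between the separate, relaxed molecules of the two sides, in electronic energy at ωB97X-D/def2-SVP//B3LYP-D3(BJ)/def2-SVP in the gas phase. The last entry is a reaction energy of -38.8 kcal/mol between the separate, relaxed molecules of the two sides, in electronic energy at ωB97X-D/def2-TZVP//B3LYP-D3(BJ)/def2-SVP in the gas phase.

I still owe the third question. I set each barrier against the geometry's own level, one at a time. Going from B3LYP-D3(BJ)/def2-SVP to ωB97X-D/def2-SVP//B3LYP-D3(BJ)/def2-SVP, in electronic energy in the gas phase, raises the barrier, counted from the separated molecules, by 4.4 kcal/mol. I commit to the same reference for the last one. Going from B3LYP-D3(BJ)/def2-SVP to ωB97X-D/def2-TZVP//B3LYP-D3(BJ)/def2-SVP, in electronic energy in the gas phase, raises the barrier, counted from the separated molecules, by 9.8 kcal/mol.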